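`C[C@@H:3]1[CH:2]=[C:5](c2ccccc2Cl)[CH2:4][C:7]1=[O:1]`

Which bonds change in this step, and what stands on each side of it?

Start with the groups on and next to the carbonyl carbon C7 in the step as drawn: `C[C@@H:3]1[CH:2]=[C:5](c2ccccc2Cl)[CH2:4][C:7]1=[O:1]>>C/[CH:3]=[CH:2]/[C:5](c1ccccc1Cl)=[CH2:4].[C-:7]#[O+:1]`. The step drawn here, read from left to right, is a cheletropic loss of carbon monoxide from a cyclic ketone to a diene. The reactant is a ketone with a five-membered ring of carbon atoms. C7 carries O1 as its carbonyl oxygen and has two ring neighbours, C3 and C4. C3 is a stereocentre bearing a methyl group and one hydrogen, and its other ring neighbour is C2. C4 is a methylene group linked to C5. C2 and C5 share the ring's double bond, and C5 bears a phenyl ring with a chlorine on the carbon next to the point of attachment. Two bonds break, C3-C7 and C4-C7, and no bond forms between atoms that were apart. C7 and O1 make up carbon monoxide, drawn with a triple bond, a negative formal charge on C7 and a positive one on O1. The other product is an open-chain diene. C3-C2 rises to a double bond, drawn trans, and C3 is no longer a stereocentre. C5-C4 rises to a double bond, with C4 as the terminal methylene carbon. C2-C5 drops to a single bond, the link between the two double bonds.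

All energies are electronic energies in the gas phase; the geometries come from B3LYP-D3(BJ)/def2-SVP and stay the same at both levels; by reaction energy is meant the difference between the separate, relaxed molecules of the two sides. For this step the calculation gives a reaction energy of 25.6 kcal/mol at B3LYP/def2-SVP and of 28.7 kcal/mol at B3LYP-D3(BJ)/def2-SVP, a shift of +3.1 kcal/mol. Over 454 counted steps of this class, the median shift is +3.7 kcal/mol and eight of ten fall between +2.7 kcal/mol and +4.2 kcal/mol; this step, one of those counted, lies inside that span. For a further step of this class, its reaction energy at B3LYP/def2-SVP plus 3.7 kcal/mol stands for the one at B3LYP-D3(BJ)/def2-SVP; 1.0 kcal/mol is the margin, that span's farthest reach from its median; the margin is on the shift between the two levels alone, not on how accurate either level is. This step by the rule: 25.6 kcal/mol plus 3.7 kcal/mol comes to 29.3 kcal/mol, against 28.7 kcal/mol at B3LYP-D3(BJ)/def2-SVP, a gap of 0.6 kcal/mol, inside the margin. This step's reaction energy is better taken from ωB97M-V/def2-TZVP, which on the same geometries gives +23.5 kcal/mol.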